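`CCC[CH2:1][OH:3].C[C@@H](Br)[CH:5]=[O:8]`

Look at the left-hand side with me. What sits on C1? A propyl chain, two hydrogens, one of them H1, and O3, which carries H3. And on C5? One hydrogen, O8 joined by a double bond, and a neighbouring carbon that bears a bromine and a methyl group. Here is the whole reaction as drawn: `CCC[CH2:1][OH:3].C[C@@H](Br)[CH:5]=[O:8]>>CCC[CH:1]=[O:3].C[C@@H](Br)[CH2:5][OH:8]`.

The step drawn here, read from left to right, is an uncatalysed transfer of two hydrogens from an alcohol to a carbonyl group.

Which bonds must change? Two form, H1-C5 and H3-O8, and two break, H1-C1 and O3-H3. C1-O3 rises to a double bond, and C5-O8 drops to a single bond. The carbon with the bromine takes part in none of these changes as drawn.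

Where was the saddle point found? At B3LYP-D3(BJ)/def2-SVP: the saddle point and the minima on both sides were optimised there, and every other level you meet here is a single point on those geometries. So what is open? How high is the barrier at each level? How far apart do the levels stand for this one saddle point? And what reaction energy does each level give?

Here the level is B3LYP-D3(BJ)/def2-SVP in the gas phase, energies are told in electronic energy and a barrier is measured from the separated molecules, save where something else is named.

Ask now what each other level does to the barrier, and take the names family by family. Begin with the family of the geometry's own level: set against B3LYP-D3(BJ)/def2-SVP, B3LYP/6-31G(d)//B3LYP-D3(BJ)/def2-SVP raises the barrier, counted from the separated molecules, by 8.1 kcal/mol; both barriers are in electronic energy in the gas phase. Still in that family, set against B3LYP-D3(BJ)/def2-SVP, B3LYP-D3(BJ)/def2-TZVP//B3LYP-D3(BJ)/def2-SVP raises the barrier, counted from the separated molecules, by 3.8 kcal/mol; both barriers are in electronic energy in the gas phase. In a second family, set against B3LYP-D3(BJ)/def2-SVP, M06-2X/6-31G(d)//B3LYP-D3(BJ)/def2-SVP raises the barrier, counted from the separated molecules, by 6.1 kcal/mol; both barriers are in electronic energy in the gas phase. With the other basis set of that second family, set against B3LYP-D3(BJ)/def2-SVP, M06-2X/def2-TZVP//B3LYP-D3(BJ)/def2-SVP raises the barrier, counted from the separated molecules, by 6.6 kcal/mol; both barriers are in electronic energy in the gas phase. In a third family, set against B3LYP-D3(BJ)/def2-SVP, ωB97X-D/def2-TZVP//B3LYP-D3(BJ)/def2-SVP raises the barrier, counted from the separated molecules, by 6.4 kcal/mol; both barriers are in electronic energy in the gas phase.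

And the barriers themselves, in the same order? With the saddle point and the minima on both sides kept as optimised at B3LYP-D3(BJ)/def2-SVP, the barrier in electronic energy above the separated molecules in the gas phase comes to 18.0 kcal/mol at B3LYP-D3(BJ)/def2-SVP, 26.1 kcal/mol at B3LYP/6-31G(d), 21.8 kcal/mol at B3LYP-D3(BJ)/def2-TZVP, 24.1 kcal/mol at M06-2X/6-31G(d), 24.6 kcal/mol at M06-2X/def2-TZVP and 24.4 kcal/mol at ωB97X-D/def2-TZVP.

Now the far end of the path: what lies between the two sides? The geometry's own level gives a -4.5 kcal/mol reaction energy at B3LYP-D3(BJ)/def2-SVP in the gas phase, in electronic energy, between the separate, relaxed molecules of the two sides. Its family then shows a -4.1 kcal/mol reaction energy at B3LYP/6-31G(d)//B3LYP-D3(BJ)/def2-SVP in the gas phase, in electronic energy, between the separate, relaxed molecules of the two sides and a -4.1 kcal/mol reaction energy at B3LYP-D3(BJ)/def2-TZVP//B3LYP-D3(BJ)/def2-SVP in the gas phase, in electronic energy, between the separate, relaxed molecules of the two sides. The second family shows a -4.9 kcal/mol reaction energy at M06-2X/6-31G(d)//B3LYP-D3(BJ)/def2-SVP in the gas phase, in electronic energy, between the separate, relaxed molecules of the two sides and a -4.6 kcal/mol reaction energy at M06-2X/def2-TZVP//B3LYP-D3(BJ)/def2-SVP in the gas phase, in electronic energy, between the separate, relaxed molecules of the two sides. The third family shows a -4.1 kcal/mol reaction energy at ωB97X-D/def2-TZVP//B3LYP-D3(BJ)/def2-SVP in the gas phase, in electronic energy, between the separate, relaxed molecules of the two sides.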